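Bonds to make and break come first, and this is the drawing to work from: `COC(OC)[C:1](=[O:8])[N-:3][N+:7]#[C:9]c1ccccc1>>COC(OC)[c:1]1[o:8][c:9](-c2ccccc2)[n:7][n:3]1`. One new bond has to appear: C9-O8 forms. Nothing breaks outright. The other changes are shifts within bonds that stay in place: C1-O8 drops to a single bond, N3-C1 rises to a double bond, and the triple bond C9-N7 drops to a double bond. The step drawn here, read from left to right, is a ring closure of an N-acyl nitrile imine to a 1,3,4-oxadiazole.

Now for what sits where. O8 is the carbonyl oxygen on C1, and C1 also carries the carbon with the two methoxy groups. N3 stands between C1 and N7 and bears the formal negative charge, while N7 bears the formal positive one. C9 is the end of the chain, joined to N7 by the triple bond and carrying the phenyl ring. The chain therefore runs O8, C1, N3, N7, C9, and its two ends have to meet. No hydrogen moves and nothing leaves, so one molecule goes to one molecule. The product ring has five members, and it has no formal charges left.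

That leaves several things open. How close are the two chain ends at the transition state? How far has the new bond come by then, and what has happened to its neighbours? Does the charge on either end shift on the way up? How high is the climb, and where does the step finish?

Take the distance first. The saddle point has C9-O8 at 2.33 Å at the transition state, and the finished ring has C9-O8 at 1.36 Å at the product end of the path. Charges are IAO charges and bond orders are Wiberg bond orders in the IAO basis, at B3LYP-D3(BJ)/def2-SVP. The same saddle point carries a C9-O8 bond order of 0.21 at the transition state, and C9-O8 has covered 15% of the way to its product bond order. Its neighbouring bonds show an N3-C1 bond order of 1.25, a C1-O8 bond order of 1.62 and a C9-N7 bond order of 2.23. This is an early transition state, and along the path the bonds change in one stage.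

Next, the two atoms that are meeting. The oxygen O8 holds -0.47 e on O8 at the reactant end of the path and -0.46 e on O8 at the transition state. The carbon C9 holds 0.11 e on C9 at the reactant end of the path and 0.19 e on C9 at the transition state.

Then comes the cost of the step, which is what a synthetic chemist wants to know. Here, barriers are counted from the reactant at its lowest located minimum; unless something else is named they are given in free energy (low modes after Grimme, 1 M), in the gas phase, at ωB97M-V/def2-TZVP//B3LYP-D3(BJ)/def2-SVP. The calculation gives a 4.9 kcal/mol barrier in free energy (low modes after Grimme, 1 M) above the reactant at its lowest located minimum at ωB97M-V/def2-TZVP//B3LYP-D3(BJ)/def2-SVP in the gas phase. At the end of the step stands the ring `COC(OC)c1nnc(-c2ccccc2)o1`, with a -38.3 kcal/mol reaction energy in free energy (low modes after Grimme, 1 M) between the separate, relaxed molecules of the two sides at ωB97M-V/def2-TZVP//B3LYP-D3(BJ)/def2-SVP in the gas phase.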